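Bonds to make and break in `C[n:9]1[n:1][n:5][c:3](-c2ccc(C3CCCC3)o2)[n:8]1>>C[N-:9][N+:8]#[C:3]c1ccc(C2CCCC2)o1.[N:1]#[N:5]`: no bond forms between atoms that were apart, while C3-N5 and N9-N1 break, and N1 and N5 leave as dinitrogen, drawn with a triple bond between them.

The reactant is one neutral molecule built around a five-membered ring of one carbon and four nitrogens, running N9, N1, N5, C3, N8 and back to N9. Two of these ring atoms carry a group. N9, the nitrogen flanked by N1 and N8, carries a methyl group. C3, flanked by N5 and N8, carries a furan ring, a five-membered ring of four carbons and one oxygen, attached through a furan carbon next to the oxygen. The furan carbon on the other side of that oxygen carries a cyclopentyl group. N1, N5 and N8 carry no substituent.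

The larger product is an open chain in which the tetrazole-type ring is gone. New in it is the triple bond drawn between C3 and N8, with a formal positive charge on N8. C3 now bears N8 and the furan ring, and N9 now bears a formal negative charge, with N8 and the methyl group as its two neighbours.

A card (a summary in numbers, counted over reactions of one class) of this reaction's class rests on 48 reactions that we have computed ourselves; each is, as drawn, a loss of dinitrogen from a 2-substituted tetrazole to a nitrile imine; they all start from a 2-methyltetrazole whose position 5 bears a furan-2-yl ring with a group at its own position 5. Energies are electronic energies at ωB97M-V/def2-TZVP//B3LYP-D3(BJ)/def2-SVP in the gas phase; a barrier counts from the minimum at the reactant end of the path. The card's barriers: median 51.4 kcal/mol; eight in ten from 50.6 kcal/mol to 52.1 kcal/mol. As an estimate for a member left out, the median of the others has a mean absolute error of 0.5 kcal/mol; for 100% of the members it lies within two kcal/mol. The card's estimate for this reaction, made without it, comes to 51.4 kcal/mol. Calculated, this reaction's barrier is 50.8 kcal/mol. The range of eight in ten of the card's barriers has this one inside it. Estimate and calculation lie 0.6 kcal/mol apart, the estimate too high; on the mean the card errs by 0.5 kcal/mol, so this miss is about as large. At the saddle point, in eight of ten of the card's reactions C3-N5 measures between 1.80 Å and 1.81 Å; the card's estimate is 1.81 Å, the calculated length 1.81 Å; in eight of ten of the card's reactions N9-N1 measures between 2.07 Å and 2.13 Å; the card's estimate is 2.10 Å, the calculated length 2.08 Å.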